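Both rings, their substituents and every bond stay the same on both sides of this step. Only the arrangement changes. I draw the molecule: `c1[nH]c(=O)c(-c2cc(ccc2)C)[cH:3][c:5]1[NH:1][C:4](=[O:6])c1ccc(cc1O)Cl`. I read the first ring. It has six members, with a ring nitrogen bearing hydrogen, a ring carbonyl and a methylphenyl group. C5 sits in that ring, beside C3, and it carries N1. N1 holds H1 and joins C4. C4 holds O6 and a second six-membered ring, which bears a hydroxyl group beside the attachment point and a chlorine opposite it. The motion is a rotation about the carbon-nitrogen bond of an N-aryl amide. I now know my moving part. Both geometries and energies were taken from OrbMol v2, a neural network potential. I keep those numbers in front of me. The drawing leaves things open. Which group faces O6 at each end? Does the bond that turns change length at the top? Does N1 fold there? Does the carbonyl respond? Does the ring on N1 stay still? How tall is the climb in each direction? Does the end sit level with the start?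

I begin with the sides. At the outset C5 stands on the side of O6, and at the finish H1 does. I follow the two torsions. The torsion O6-C4-N1-C5 runs from about -5° through -57° at the top to about -155°. The torsion angle O6-C4-N1-H1 reads 66° at the top, against about -170° at the outset and about 0° at the finish. I picture the top. At the top C5 and H1 straddle the carbonyl plane and lean toward O6. Next come the lengths. At the top C4-N1 is 1.45 Å; it is 1.36 Å at the outset and 1.37 Å at the finish. C4-O6 is 1.22 Å at the top, against 1.23 Å at the outset and 1.23 Å at the finish. Then comes the fold. At the outset the sum of the three bond angles at N1 is 358°, at the top about 330°, at the finish 355°. Then I look one bond away. A turn about C5-N1 comes with the motion. The twist about C5-N1 (zero when flat) goes from about 85° at the outset to about 70° at the top and to about 45° at the finish.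

I turn to the energies. The potential imitates ωB97M-V with def2-TZVPD. I carry that to the numbers. The zero is the starting minimum, in gas-phase electronic energy. The climb from the start gives a barrier of 13.4 kcal/mol. The path started from one initial conformer. The end state comes next. The second minimum sits 1.6 kcal/mol above the first. From there I get a barrier of 11.8 kcal/mol for the way back. Only one of the two ways over the top was followed.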